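In `C[S@:9](=O)c1ncco1` the sulfur atom S9 carries three groups as drawn: a methyl group, an oxygen atom joined by a double bond, and an oxazole ring. That ring is bound to sulfur through the ring carbon that stands between the ring nitrogen and the ring oxygen. The oxazole ring has five members: three carbons, one nitrogen and one oxygen. In `Clc1ccc([C:2](=[O:7])[O:1][OH:5])cc1` the reacting atoms form a chain. C2 bears a benzene ring, a double bond to O7 and a single bond to O1; O1 is joined to O5, and O5 carries H5. The benzene ring has six members and bears a chlorine atom para to the carbon that carries the peracid group. The step as drawn is `C[S@:9](=O)c1ncco1.Clc1ccc([C:2](=[O:7])[O:1][OH:5])cc1>>C[S@:9](=O)(c1ncco1)=[O:5].Clc1ccc([C:2]([OH:7])=[O:1])cc1`. The step drawn here, read from left to right, is an oxidation of a sulfoxide to a sulfone by a peracid.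

Four bonds are drawn as forming or breaking. S9-O5 forms, and O5-O1 breaks, so the oxygen atom O5 passes from the peracid to the sulfur. O5-H5 breaks as well, and H5-O7 forms. O5 thus starts with bonds to O1 and H5 and ends bonded to S9 alone, while H5 stays within the peracid fragment and moves to the other oxygen on C2. The two oxygens on C2 exchange their roles. C2-O7 drops to a single bond, and O7 is the hydroxyl oxygen of `[O:1]=[C:2]([OH:7])c1ccc(Cl)cc1`. O1-C2 rises to a double bond, and O1 is the carbonyl oxygen of that acid. The carbon C2 keeps its benzene ring, and the chlorine stays where it was. At the other product, `C[S:9](=O)(=[O:5])c1ncco1`, S9 holds four groups: the methyl group, the oxazole ring, the oxygen it already had, and O5. The three groups that S9 brought into the step keep their bonds to it, and neither ring has a bond that changes as drawn. S9 is drawn with a defined configuration in the sulfoxide, whereas the plain structure of the sulfone carries no such mark, its two oxygens being alike as drawn.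

At B3LYP-D3(BJ)/def2-SVP in the gas phase: electronic energies, counted from the complex of the two partners; a bond's progress is the share made of its change in Wiberg bond order between the path's two ends. The barrier comes to 15.6 kcal/mol, the reaction energy to -64.1 kcal/mol. At the saddle point S9-O5 measures 2.06 Å (bond order 0.37), H5-O7 measures 1.61 Å (bond order 0.16), O5-H5 measures 1.02 Å (bond order 0.70) and O5-O1 measures 1.82 Å (bond order 0.49). The 47 steps of its class, computed alike, have a median of 24% for how far the four forming and breaking bonds have come at the saddle point, and eight of ten lie between 21% and 26%; here it is 27% on the mean: this step lies at the upper edge of that span, within a point of its end. Halved at the median of their reaction energies, -64.1 kcal/mol, these steps show a median of 23% at the saddle points of the more downhill half and of 25% in the other half: 2 points apart, the more downhill half the less far along, but step by step the tie is weak (a correlation of +0.46 between reaction energy and progress; under +0.50): in this class the two halves do not part clearly; this step is of the more downhill half. Beside two other classes computed alike, from the most downhill on, each with its median reaction energy and the median of how far the bonds have come at its saddle points: this step's class, 47 steps: -64.1 kcal/mol, 24%; a 1,3-dipolar cycloaddition of a nitrile oxide to an alkene, 1,493 steps: -34.6 kcal/mol, 26%; a selenoxide syn elimination, 78 steps: -6.5 kcal/mol, 46%. A next step of this step's class has 3 points to allow for around the class's median: eight of ten or more of its steps keep within that. Oxidised sulfur needs a larger basis than def2-SVP. With the geometries unchanged, a better level, ωB97M-V/def2-TZVP, gives this step a reaction energy of -77.8 kcal/mol. At ωB97M-V/def2-TZVP the median reaction energy for this step's class would be about -78 kcal/mol in place of -64.1 kcal/mol. At ωB97M-V/def2-TZVP the median reaction energy for the 1,3-dipolar cycloaddition of a nitrile oxide to an alkene would be about -45 kcal/mol in place of -34.6 kcal/mol.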